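A student asks: what has to change in `C[O:4][CH:3]1C[O:6][CH2:9]1>>C[O:4][CH2:9][C@H:3]1C[O:6]1`, and how far does the barrier of this step depend on the kind of calculation?

Two bonds have to be made, O4-C9 and C3-O6, and two have to be broken, O6-C9 and O4-C3. Sorted by what happens to the bonds, this step stands with steps that start from one molecule, from two public data sets, recomputed alike, in which likewise two carbon-oxygen bonds form and two carbon-oxygen bonds break. The class takes in which changing bonds share an atom and leaves out all else in a structure; in size the members go up to 9 non-hydrogen atoms.

Start with the reactant, `C[O:4][CH:3]1C[O:6][CH2:9]1`, a neutral molecule with one saturated ring of four atoms: three carbons and one oxygen. C3 is a ring carbon with one hydrogen, and it carries the methoxy group through O4, whose other neighbour is the methyl carbon. C9 is a ring methylene carbon bonded to C3 and O6. O6 is the ring oxygen, with C9 on one side and an unlabelled methylene carbon on the other. At the saddle point, O4, C3, C9 and O6 form a ring of four atoms. The product, `C[O:4][CH2:9][C@H:3]1C[O:6]1`, has a new ring of three atoms: C3, O6 and the unlabelled methylene carbon. C3 now bears O6 in place of O4 and is drawn as a stereocentre, while C9, outside the ring, bears O4 in place of O6.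

The geometries come from B3LYP-D3(BJ)/def2-SVP; the barriers, electronic energies in the gas phase, count from the minimum at the reactant end of the path. From M06-2X/def2-TZVP to ωB97M-V/def2-TZVP this step's barrier goes from 86.2 kcal/mol to 81.6 kcal/mol: by -4.6 kcal/mol. The class's own record, 127 steps computed alike: a median move of -5.4 kcal/mol, eight of ten from -6.3 kcal/mol to -3.8 kcal/mol: this step lies inside that span. For a next step computed alike expect the barrier at ωB97M-V/def2-TZVP within 1.6 kcal/mol of its barrier at M06-2X/def2-TZVP plus the class's median: the sum lay that near in eight of ten or more of the steps counted. If nothing is added, this step's barrier at M06-2X/def2-TZVP is 4.6 kcal/mol off the one at ωB97M-V/def2-TZVP; once the median is added the distance is 0.8 kcal/mol (the sum: 80.8 kcal/mol): within the allowance. The 127 steps counted include this step.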